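What does this sulfoxide turn into, and which bonds change on the way? Let us read the drawing slowly: `CC(C)[S@@:1]([CH2:6][CH:9]=[CH2:3])=[O:5]>>CC(C)[S:1][O:5][CH2:3][CH:9]=[CH2:6]`. As drawn, from left to right, this step is a [2,3]-sigmatropic rearrangement of an allylic sulfoxide or selenoxide (the Mislow-Evans type). In the reactant, S1 has three partners: an isopropyl group, the oxygen O5, and an allyl chain attached through its methylene carbon C6. C6 is bonded to C9, which bears one hydrogen, and C9 is double-bonded to the terminal methylene carbon C3. The product is an open chain: the isopropyl group on S1, then O5, then C3, C9 and C6, with C6 now the terminal methylene carbon. C3-O5 forms and C6-S1 breaks. C3-C9 drops to a single bond, C9-C6 rises to a double bond, and S1-O5 drops to a single bond. S1 is drawn with a defined configuration in the reactant and with none in the product. At the saddle point, S1, O5, C3, C9 and C6 form a ring of five atoms. The zero of every barrier is the reactant at its lowest located minimum; nothing was optimised in a solvent model: the gas-phase geometries are kept, and the energy in such a model is computed on them as they are; barriers are told in electronic energy, at B3LYP-D3(BJ)/def2-SVP. From the gas phase to a conductor-like polarizable continuum model of acetonitrile this step's barrier goes from 14.8 kcal/mol to 17.4 kcal/mol; the shift with the change of medium is +2.6 kcal/mol. With 157 steps of this class counted, the barrier shifts by a median of +2.8 kcal/mol, in eight of ten steps by +1.9 kcal/mol to +3.4 kcal/mol; this step is one of the counted; it lies within that span. When a further step of the class is taken up, its barrier in the gas phase plus 2.8 kcal/mol stands for the one in the conductor-like model of acetonitrile; the margin on that is 0.9 kcal/mol (so far does the span reach from its median); no error of a continuum model is in that margin, only the spread of the shift. With this step's own numbers the rule reads 14.8 kcal/mol plus 2.8 kcal/mol, or 17.6 kcal/mol; the calculation in the conductor-like model of acetonitrile gives 17.4 kcal/mol; the gap, 0.2 kcal/mol, lies inside the margin; with nothing added the gap would be 2.6 kcal/mol. B3LYP-D3(BJ)/def2-SVP puts this step's gas-phase barrier too low: on the same geometries ωB97M-V/def2-TZVP gives 27.4 kcal/mol.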